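`C[N-:1][N+:7]#[C:5]C(F)(F)F.[CH:9]#[CH:2]`

Let us put the bonds on the board. C5-C9 forms and N1-C2 forms; those are the two new bonds, and no bond of the drawing is cut outright. The partners are `C[N-:1][N+:7]#[C:5]C(F)(F)F` and `[CH:9]#[CH:2]`, and what we want at the end is `C[n:1]1[n:7][c:5](C(F)(F)F)[cH:9][cH:2]1`.

Now we read the drawing. In the three-atom partner, N1 carries a methyl group and a formal negative charge. N7 sits in the middle with a formal positive charge and a triple bond to C5. C5 carries the trifluoromethyl group. The other partner is ethyne, with C9 and C2 joined by a triple bond and one hydrogen on each carbon. C5 goes to C9, N1 goes to C2, and so a ring closes. The product ring holds two nitrogens next to each other and three carbons. At the saddle point the reacting atoms N1, N7, C5, C9 and C2 form a ring of five.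

What do we want to know? Where along the path does the transition state lie? How high is it? Do the two new bonds change in a single sweep, or is there a pause between them? And where do C5-C9 and N1-C2 stand at the top of the climb?

We need conventions, so we write them in the corner of the board. For the energies, barriers are counted from the complex of the two partners; unless something else is named they are given in electronic energy, in the gas phase, at B3LYP-D3(BJ)/def2-SVP. For the electronic bookkeeping, the charges are IAO charges and the bond orders are of Wiberg's kind, in the IAO basis.

We start at the reactant end and walk. The thing to look at is the pair of gaps across which the ring has to close, one at each end of the three-atom unit. The calculation finds that at 20% of the stretch of the path in which the bonds change the electronic energy at B3LYP-D3(BJ)/def2-SVP in the gas phase is 7.7 kcal/mol above the complex of the two partners, with C5-C9 at 2.30 Å (bond order 0.22), N1-C2 at 2.53 Å (0.17). As for the saddle point itself, the transition state comes at 20% of the stretch of the path in which the bonds change. In terms of bond change, judged by how far the bond changes have come, the transition state is early. Comparing the two ends of the ring there, C5-C9 and N1-C2 are about equally far along at the transition state.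

The height, then. The path itself shows a 7.7 kcal/mol barrier in electronic energy above the complex of the two partners at B3LYP-D3(BJ)/def2-SVP in the gas phase. Beside it we write the single-point value on the same geometry, a 10.5 kcal/mol barrier in electronic energy above the complex of the two partners at ωB97M-V/def2-TZVP//B3LYP-D3(BJ)/def2-SVP in the gas phase.

What about the shape of the way from here to the product? According to the computed path, along the path the bonds change in one stage. Each new bond also has its own marker on that path. For the carbon-carbon bond, C5-C9 reaches half of its change at 44% of the stretch of the path in which the bonds change. For the nitrogen-carbon bond, N1-C2 reaches half of its change at 56% of that stretch.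

Now we go on toward the product end and look at the same two distances again, with the energy next to them. Here at 77% of the stretch of the path in which the bonds change the electronic energy at B3LYP-D3(BJ)/def2-SVP in the gas phase is 58.1 kcal/mol below the complex of the two partners, with C5-C9 at 1.51 Å (bond order 1.13), N1-C2 at 1.84 Å (0.91).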